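`CC(C)(C)[S@@:1](=[O:6])[S:7][CH2:2]c1ccc(F)cc1`

The bonds H2-O6, H2-C2 and S7-S1 are the ones to be made or broken in this reaction as drawn: `CC(C)(C)[S@@:1](=[O:6])[S:7][CH2:2]c1ccc(F)cc1>>CC(C)(C)[S:1][OH:6].Fc1ccc([CH:2]=[S:7])cc1`. The step drawn here, read from left to right, is a syn elimination of a thiosulfinate over five centres, giving a thiocarbonyl compound and a sulfenic acid. The left side holds a single molecule, the thiosulfinate `CC(C)(C)[S@@:1](=[O:6])[S:7][CH2:2]c1ccc(F)cc1`. Its S1 is a sulfur stereocentre of defined configuration, with O6 drawn on it by a double bond and a tert-butyl group as its carbon substituent. S7 links S1 to C2, a methylene carbon that bears a para-fluorophenyl ring and two hydrogens, of which H2 is the one that moves. The right side holds two molecules. One is the sulfenic acid `CC(C)(C)[S:1][OH:6]`, in which the former H2 stands on O6. The other is the thiocarbonyl compound `Fc1ccc([CH:2]=[S:7])cc1`, a thioaldehyde with its para-fluorophenyl ring on C2. One bond forms: H2-O6 is new on the product side. Two bonds break: H2-C2 is lost from the carbon, and S7-S1 is lost between the two sulfur atoms, which is the cut that turns one molecule into two. C2-S7 rises to a double bond, and S1-O6 drops to a single bond. H2, O6, S1, S7 and C2 are the reacting atoms, and at the transition state they form a ring of five atoms. With S7 gone from it, S1 is no stereocentre on the product side. The geometries, the harmonic frequencies and the energies all come from one level, B3LYP-D3(BJ)/def2-SVP in the gas phase; the class is one in which one molecule becomes two; a reaction energy here is the product side's energy less the reactant side's, taken between the separate, relaxed molecules of the two sides; 298.15 K, every species an ideal gas at 1 atm; the entropy term means minus the temperature times the entropy of the product side less that of the reactant side, so lost entropy shows as a plus. In electronic energy the reaction energy is 13.4 kcal/mol, in free energy -0.6 kcal/mol: this step's correction comes to -14.0 kcal/mol. The entropy term alone comes to -12.4 kcal/mol: two molecules move and turn freely where one did, and what was vibration is now free motion; zero-point energy and thermal enthalpy make up the other -1.6 kcal/mol of the correction. For the 8,900 computed steps of whatever class in which one molecule becomes two, the largest with 27 non-hydrogen atoms, the corrections have -15.2 kcal/mol as their median, and four in five of them lie from -17.1 kcal/mol to -13.4 kcal/mol; for a step whose class is not counted, that gives the rule by the count of molecules: electronic reaction energy less 15.2 kcal/mol, margin 1.9 kcal/mol. The margin is too narrow for some kinds of splitting, though, which take off about 18 kcal/mol. For the 96 steps counted in this class alone the correction has a median of -14.2 kcal/mol and spans -15.5 kcal/mol to -13.5 kcal/mol in four cases of five; this step lies inside that range. The class's rule gives a further step's reaction energy in free energy as its electronic reaction energy less 14.2 kcal/mol, and its margin is 1.3 kcal/mol, and at least four in five of the counted corrections lie that near the median; a margin here is on the correction alone, not on the reaction energy's own accuracy. On this step the rule by the count of molecules gives -1.8 kcal/mol against -0.6 kcal/mol computed: 1.2 kcal/mol apart, inside the count's margin of 1.9 kcal/mol. With the class's median instead, 13.4 kcal/mol less 14.2 kcal/mol makes -0.8 kcal/mol, 0.2 kcal/mol away from the computed -0.6 kcal/mol, inside the class's margin of 1.3 kcal/mol; here the class's rule comes nearer. A basis as small as def2-SVP describes oxidised sulfur poorly. B3LYP-D3(BJ)/def2-SVP puts this step's electronic reaction energy too low: on the same geometries ωB97M-V/def2-TZVP gives +17.9 kcal/mol. In free energy that makes +3.9 kcal/mol, which is uphill, not downhill.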